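`O=[C:3]=[NH:9].C#[C:7][CH:4]([OH:10])[NH:1]C`

C3-C7 and N9-H10 have to form, and C4-C7 and O10-H10 have to break, in the reaction `O=[C:3]=[NH:9].C#[C:7][CH:4]([OH:10])[NH:1]C>>C#[C:7][C:3](=O)[NH2:9].C[NH:1][CH:4]=[O:10]`. The steps of its class are taken from two public data sets and computed anew: those in which the same pattern of bonds between the same elements forms, breaks and changes in order. One partner is isocyanic acid, three heavy atoms in a chain with C3 at the centre. C3 has a double bond to oxygen and a double bond to N9, and N9 carries one hydrogen. The other partner is an open-chain molecule built around C4, a carbon with four different things on it: one hydrogen, the hydroxyl oxygen O10 with its hydrogen H10, the nitrogen N1, and the ethynyl group, joined through its inner carbon C7. N1 carries a methyl group and one hydrogen. C7 has a triple bond to the terminal alkyne carbon, and that triple bond is drawn unchanged on both sides of the arrow. Every atom is drawn neutral. In the step the ethynyl group moves from C4 to C3: C4-C7 breaks and C3-C7 forms. H10 moves from O10 to N9: O10-H10 breaks and N9-H10 forms. In the same step C4-O10 rises to a double bond and C3-N9 drops to a single bond. N1 stays on C4, drawn with a single bond on both sides of the arrow. At the saddle point six of the seven named atoms form a ring, C3, C7, C4, O10, H10 and N9, with N1 outside it. Two molecules leave the step. The new amide carbon C3 bears the ethynyl group, its oxygen and N9, and N9 now bears two hydrogens, the former H10 among them. The other product is a formamide: C4 now bears O10 as a carbonyl oxygen, its own hydrogen and N1, with the methyl group still on N1. Counted from the separated molecules: electronic energies, gas phase, geometries from B3LYP-D3(BJ)/def2-SVP throughout. This step's barrier is 39.1 kcal/mol at M06-2X/def2-TZVP and 39.3 kcal/mol at ωB97M-V/def2-TZVP: it moves by +0.2 kcal/mol. In its class, 130 steps computed alike, the same change comes to +0.6 kcal/mol in the median and to between -0.6 kcal/mol and +1.4 kcal/mol in eight of ten: this step lies inside that span. The barrier at M06-2X/def2-TZVP with the class's median added came within 1.2 kcal/mol of the barrier at ωB97M-V/def2-TZVP in eight of ten or more of these steps: allow for as much on a next step of the class. For this step the sum is 39.7 kcal/mol and the barrier at ωB97M-V/def2-TZVP 39.3 kcal/mol: 0.4 kcal/mol apart, within the allowance; without the median added the miss is 0.2 kcal/mol; this step is itself among the 130 steps counted.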